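`CO/[CH:10]=[CH:2]/C#N.FC(F)(F)[C:4](=[O:6])[O:7][OH:9]`

In both reactions the alkene `CO/[CH:10]=[CH:2]/C#N` carries a methoxy group on C10 and a cyano group on C2, and these two carbons each take a new bond to O9. In the oxidant, a peroxy acid, C4 is bonded to O6 and O7, O7 to O9, and O9 to H9. The one change sits on C4: a trifluoromethyl group in `[O:6]=[C:4]([O:7][OH:9])C(F)(F)F`, a methyl group in `C[C:4](=[O:6])[O:7][OH:9]`. C4 stays bonded to the same atoms, and its neighbours O6 and O7 are reacting atoms: H9 goes over to O6, and O9-O7 breaks. The products are the epoxide `CO[C@@H]1O[C@H]1C#N` and the acid, `O=C(O)C(F)(F)F` or `CC(=O)O`.

What should the change do to the barrier? From the structures the forecaster reasoned that the trifluoromethyl group would pull electron density through C4 and make O9 more electrophilic. The methyl group should donate weakly and leave O9 less electron-poor. The forecaster expected the reaction to be sensitive to this difference because the alkene would be only moderately nucleophilic. It guessed that the trifluoromethyl member would have the lower barrier, and it guessed a figure for the gap.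

Unless something else is named, an energy here is an electronic energy at ωB97M-V/def2-TZVP on geometries from B3LYP-D3(BJ)/def2-SVP in the gas phase, and a barrier is counted from the separated molecules. The blind forecast that the trifluoromethyl member would have the lower barrier holds: the barrier in electronic energy above the separated molecules at ωB97M-V/def2-TZVP//B3LYP-D3(BJ)/def2-SVP in the gas phase for the methyl member, 28.8 kcal/mol, is higher than that for the trifluoromethyl member, 22.2 kcal/mol. As for the size of the difference, the blind forecast of 5.0 kcal/mol for the gap by which the trifluoromethyl member would lie below the other, both barriers taken in electronic energy above the separated molecules at ωB97M-V/def2-TZVP//B3LYP-D3(BJ)/def2-SVP in the gas phase, came out 1.6 kcal/mol too small, which counts as a hit. From one member to the other, the barrier in electronic energy above the separated molecules at ωB97M-V/def2-TZVP//B3LYP-D3(BJ)/def2-SVP in the gas phase of the methyl member lies 6.6 kcal/mol above that of the trifluoromethyl member.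

What happens at the peroxide end of each transition state? Bond orders are Wiberg bond orders in the IAO basis, at B3LYP-D3(BJ)/def2-SVP. The transition state is early in both members. Start with O9-O7, the bond that breaks. O9-O7 at the transition state of the methyl member, 1.93 Å, is longer than that bond at the transition state of the trifluoromethyl member, 1.88 Å. Inside each member, at the transition state of the trifluoromethyl member, O9-O7 is further along than H9-O6, and at the transition state of the methyl member, H9-O6 is less advanced than O9-O7.

How far has H9 travelled on its way from O9 to O6? H9-O6 at the transition state of the methyl member, 1.53 Å, is shorter than that bond at the transition state of the trifluoromethyl member, 1.68 Å. In bond order, the share of its change in bond order that H9-O6 has made at the transition state of the methyl member, 19%, is larger than that at the transition state of the trifluoromethyl member, 10%. On the side that H9 leaves, the share of its change in bond order that O9-H9 has made at the transition state of the methyl member, 17%, is larger than that at the transition state of the trifluoromethyl member, 9%. Looking at the two bonds to H9, at the transition state of the trifluoromethyl member, H9-O6 and O9-H9 are about equally far along, and at the transition state of the methyl member, H9-O6 and O9-H9 are about equally far along. The two members are about the same in the O9-H9 distance, the share of its change in bond order that C10-O9 has made and the share of its change in bond order that O9-O7 has made, all at the transition state.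

What of the alkene carbons? C2-O9 at the transition state of the trifluoromethyl member, 1.95 Å, is longer than that bond at the transition state of the methyl member, 1.88 Å, and C10-O9 at the transition state of the methyl member, 2.26 Å, is shorter than that bond at the transition state of the trifluoromethyl member, 2.33 Å. C2-O9 has made 43% of its change in bond order at the transition state of the trifluoromethyl member, and C2-O9 has made 48% of its change in bond order at the transition state of the methyl member. On the alkene side, C2-O9 is further along than C10-O9 at the transition state of the trifluoromethyl member, and at the transition state of the methyl member, C2-O9 is further along than C10-O9.

Where does each step end? Both reach the epoxide and an acid. The reaction energy in electronic energy between the separate, relaxed molecules of the two sides at ωB97M-V/def2-TZVP//B3LYP-D3(BJ)/def2-SVP in the gas phase for the trifluoromethyl member, -47.0 kcal/mol, is lower than that for the methyl member, -43.6 kcal/mol.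

Does the barrier go along with the C10-O9 distance at the transition state?

In this pair the lower barrier in electronic energy above the separated molecules at ωB97M-V/def2-TZVP//B3LYP-D3(BJ)/def2-SVP in the gas phase goes with the longer C10-O9 distance at the transition state.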